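`CC(=O)Oc1ccccc1-[n:6]1[n:4][n:5][c:2](C)[n:1]1`

A methyl group sits on C2 and a benzene ring on N6 in the step `CC(=O)Oc1ccccc1-[n:6]1[n:4][n:5][c:2](C)[n:1]1>>CC(=O)Oc1ccccc1[N-:6][N+:1]#[C:2]C.[N:4]#[N:5]`. As drawn, from left to right, this step is a loss of dinitrogen from a 2,5-disubstituted tetrazole to a nitrile imine. The reactant `CC(=O)Oc1ccccc1-[n:6]1[n:4][n:5][c:2](C)[n:1]1` holds a tetrazole, a five-membered ring of four nitrogens and one carbon. Around that ring the atoms run N6, N4, N5, C2, N1 and back to N6. The methyl group is the one substituent on C2, and N6 is the one ring nitrogen that bears a substituent: N4, N5 and N1 carry none. The benzene ring is joined to N6 through one of its carbons, and the carbon next to that one bears an acetate ester group, attached through its single-bonded oxygen. No bond of the ester group or of the benzene ring changes, and neither does the bond to the methyl group. Within the tetrazole, N4 and N5 are neighbours; N4 is bonded to N6, and N5 to C2. Two bonds break: C2-N5 and N6-N4. Both are ring bonds, one on either side of the pair N4 and N5, and the ring opens at these two places. No bond forms between atoms that were apart in the reactant. The new species are dinitrogen `[N:4]#[N:5]`, with a triple bond between N4 and N5, and the open chain `C[C:2]#[N+:1][N-:6]c1ccccc1OC(C)=O`, with a triple bond between C2 and N1, a formal positive charge on N1 and a formal negative charge on N6, which keeps the benzene ring. On geometries from B3LYP-D3(BJ)/def2-SVP throughout: electronic energies in the gas phase, with barriers from the reactant at its lowest located minimum. From B3LYP-D3(BJ)/def2-SVP to B3LYP-D3(BJ)/def2-TZVP this step's barrier goes from 38.0 kcal/mol to 34.5 kcal/mol: by -3.5 kcal/mol. For that change the class's median is -3.5 kcal/mol over 171 steps computed alike; eight of ten lie between -3.8 kcal/mol and -3.1 kcal/mol; this step lies inside that span. In eight of ten or more of these steps the class's median, added to the barrier at B3LYP-D3(BJ)/def2-SVP, gave the barrier at B3LYP-D3(BJ)/def2-TZVP to within 0.4 kcal/mol: on a next step of the class computed alike allow for that much. On this step itself 38.0 kcal/mol with the median added gives 34.5 kcal/mol, 0.0 kcal/mol from the 34.5 kcal/mol at B3LYP-D3(BJ)/def2-TZVP: within that allowance; with nothing added the two barriers lie 3.5 kcal/mol apart; this step is one of the 171 steps counted.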